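`C[Si:9](C)(C)[N:6]1CC[C:5]1=[O:8]>>C[Si:9](C)(C)[O:8][C:5]1=[N:6]CC1`

`C[Si:9](C)(C)[N:6]1C[C@H](C=O)[C:5]1=[O:8]>>C[Si:9](C)(C)[O:8][C:5]1=[N:6]C[C@@H]1C=O`

Read from left to right, both reactions drawn here are of one class: each is a 1,3-shift of a silyl group from nitrogen to oxygen.

Common to the hydrogen member and the formyl member is the reacting core: a trimethylsilyl group whose silicon, Si9, is bonded to the ring nitrogen N6, and a carbonyl carbon C5, which is bonded to N6 and double-bonded to O8. Each reactant is a cyclic amide with a four-membered ring of one nitrogen and three carbons. In both reactions Si9-O8 forms and Si9-N6 breaks. N6-C5 rises to a double bond, and C5-O8 drops to a single bond. The two members differ at one position, the ring carbon joined to C5. In the hydrogen member this carbon is a methylene with two hydrogens; in the formyl member a formyl group replaces one of them. The ring carbon that bears the formyl group neither gains nor loses a bond in the reaction. It stands next to C5, two bonds from N6 and two from O8. The products are cyclic silyl imidates with the ring intact, and in the formyl member the formyl group stays on its ring carbon.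

The barriers are told in electronic energy, in the gas phase; both members' barriers are counted from the reactant at its lowest located minimum; a gap is called only where it is larger than 1.0 kcal/mol; the geometries come from B3LYP-D3(BJ)/def2-SVP for both levels.

For the hydrogen member the barrier at B3LYP-D3(BJ)/def2-SVP is 38.8 kcal/mol, for the formyl member it is 40.8 kcal/mol; the gap is 2.0 kcal/mol, and the lower barrier is the hydrogen member's.

The barriers at B3LYP-D3(BJ)/def2-TZVP are 38.6 kcal/mol for the hydrogen member and 40.5 kcal/mol for the formyl member; the gap is 1.9 kcal/mol, and the lower barrier is the hydrogen member's.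

Going from B3LYP-D3(BJ)/def2-SVP to B3LYP-D3(BJ)/def2-TZVP, the barrier of the hydrogen member moves by -0.2 kcal/mol, that of the formyl member by -0.3 kcal/mol; with its sign, as the formyl member's barrier less the hydrogen member's, the gap reads +2.0 kcal/mol and then +1.9 kcal/mol: a move of 0.1 kcal/mol.

Across 244 counted pairs of 171 reactions in this class, a barrier's move has a median size of 0.5 kcal/mol, a gap's move one of 0.2 kcal/mol, and eight of ten gaps move by no more than 0.4 kcal/mol; the order that is called at B3LYP-D3(BJ)/def2-SVP, in 162 pairs, stands at B3LYP-D3(BJ)/def2-TZVP in 150, is turned round in none and is too close to call in 12; this pair is among those counted.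

For a further pair of this class, the gap at B3LYP-D3(BJ)/def2-TZVP is estimated as the gap at B3LYP-D3(BJ)/def2-SVP, plus or minus 0.4 kcal/mol in eight cases of ten; against a gap's 0.2 kcal/mol, a barrier's own median move is 0.5 kcal/mol: twice as much or more; how true either level is lies outside these numbers.

This pair's gap moves by 0.1 kcal/mol, within the 0.4 kcal/mol that eight of ten keep; and the order stands: the lower barrier is the hydrogen member's at B3LYP-D3(BJ)/def2-SVP and at B3LYP-D3(BJ)/def2-TZVP.

How often such an estimate holds was counted on some computed cases of the class; for further cases it may hold less often.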